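Student: Which bonds have to be made and broken in `C[Si](C)(C)C[C:2]([N:6](C)[SiH3:9])=[O:1]>>C[Si](C)(C)C/[C:2](=[N:6]\C)[O:1][SiH3:9]`, how far apart do two kinds of calculation put the barrier of this step, and what do I allow for on a next step of its class?

Tutor: Si9-O1 has to form and Si9-N6 has to break. As drawn, from left to right, this step is a 1,3-shift of a silyl group from nitrogen to oxygen. Take the reactant, a neutral tertiary amide. N6 carries a methyl group and the silyl group, which is Si9 with its three hydrogens, and N6 is also bonded to the carbonyl carbon C2. C2 is double-bonded to O1, and its remaining neighbour is a methylene carbon that bears a trimethylsilyl group. O1 has C2 as its one neighbour. In the product, which is a neutral isomer of the reactant, N6-C2 rises to a double bond and C2-O1 drops to a single bond. O1 now joins C2 to Si9, and N6 now has the methyl group as its one substituent beside C2.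

The geometries come from B3LYP-D3(BJ)/def2-SVP; the barriers, electronic energies in the gas phase, count from the reactant at its lowest located minimum. 12.4 kcal/mol at B3LYP-D3(BJ)/def2-SVP, 11.5 kcal/mol at B3LYP-D3(BJ)/def2-TZVP: this step's barrier moves by -0.9 kcal/mol between the two. For that change the class's median is -0.5 kcal/mol over 185 steps computed alike; eight of ten lie between -0.9 kcal/mol and -0.2 kcal/mol; this step lies at the lower edge of that span. For a next step computed alike expect the barrier at B3LYP-D3(BJ)/def2-TZVP within 0.4 kcal/mol of its barrier at B3LYP-D3(BJ)/def2-SVP plus the class's median: of the steps counted, eight of ten or more bear that out. This step's own barriers, 12.4 kcal/mol at B3LYP-D3(BJ)/def2-SVP and 11.5 kcal/mol at B3LYP-D3(BJ)/def2-TZVP, differ by 0.9 kcal/mol; with the median added the sum reads 11.9 kcal/mol and misses by 0.4 kcal/mol: within the allowance. This step is one of the 185 steps counted.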